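The ring in which the bonds change has six atoms at the transition state of `CC(=O)O/[CH:9]=[CH:8]/[CH:3]=[CH:6]/C.FC(F)C[CH:2]=[O:1]>>CC(=O)O[C@H:9]1[CH:8]=[CH:3][C@@H:6](C)[C@H:2](CC(F)F)[O:1]1`: C9, C8, C3 and C6 of one molecule, C2 and O1 of the other. The step drawn here, read from left to right, is a hetero-Diels-Alder reaction of a diene with a heterodienophile. C9 carries the acetoxy group, C6 a methyl group and C2 the difluoroethyl chain. Two bonds form, C6-C2 and C9-O1. C3-C8 rises to a double bond. In the same step C6-C3 drops to a single bond, C8-C9 drops to a single bond and C2-O1 drops to a single bond. The transition state is exo.

How high is the climb to this saddle point? Which energy does the word barrier refer to, and from which zero is it counted? One saddle point can carry several correct numbers, and each of them needs its kind of energy and its zero named.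

Unless something else is named, barriers are counted from the separated molecules and given in electronic energy, in the gas phase, at ωB97M-V/def2-TZVP//B3LYP-D3(BJ)/def2-SVP. On that footing the calculation gives a 20.6 kcal/mol barrier in electronic energy above the separated molecules at ωB97M-V/def2-TZVP//B3LYP-D3(BJ)/def2-SVP in the gas phase.

Now the kind of energy, beginning from this bare electronic figure. Zero-point energy comes in next, with a 22.9 kcal/mol barrier in electronic energy with zero-point energy above the separated molecules at ωB97M-V/def2-TZVP//B3LYP-D3(BJ)/def2-SVP in the gas phase. The enthalpy of activation is the difference in enthalpy between the transition state and the reactants, the heat taken up on reaching the saddle point at constant pressure. This step has a 21.9 kcal/mol barrier in enthalpy above the separated molecules at ωB97M-V/def2-TZVP//B3LYP-D3(BJ)/def2-SVP in the gas phase. Free energy comes next, with a 36.7 kcal/mol barrier in free energy (harmonic, 1 atm) above the separated molecules at ωB97M-V/def2-TZVP//B3LYP-D3(BJ)/def2-SVP in the gas phase. The treatment of low modes is a further choice, and it yields a 37.5 kcal/mol barrier in free energy (low modes after Grimme, 1 atm) above the separated molecules at ωB97M-V/def2-TZVP//B3LYP-D3(BJ)/def2-SVP in the gas phase. The standard state is the final choice: the harmonic treatment there has a 34.8 kcal/mol barrier in free energy (harmonic, 1 M) above the separated molecules at ωB97M-V/def2-TZVP//B3LYP-D3(BJ)/def2-SVP in the gas phase, and the treatment of low modes has a 35.6 kcal/mol barrier in free energy (low modes after Grimme, 1 M) above the separated molecules at ωB97M-V/def2-TZVP//B3LYP-D3(BJ)/def2-SVP in the gas phase.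

From where is the barrier counted? A second zero enters with a 25.9 kcal/mol barrier in electronic energy above the complex of the two partners at ωB97M-V/def2-TZVP//B3LYP-D3(BJ)/def2-SVP in the gas phase. Free energy from the same zero comes to a 29.3 kcal/mol barrier in free energy (harmonic, 1 M) above the complex of the two partners at ωB97M-V/def2-TZVP//B3LYP-D3(BJ)/def2-SVP in the gas phase. Counted from the complex of the two partners the barrier in electronic energy at B3LYP-D3(BJ)/def2-SVP in the gas phase is 8.0 kcal/mol higher than counted from the separated molecules. The depth of the complex is no sharp number here: in a double-zeta basis close partners borrow each other's basis functions, and that lowers both the complex and the transition state by a few kcal/mol against the separated molecules.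

Where does the step lead? The path ends with a reaction energy of -20.3 kcal/mol in electronic energy between the minima at the two ends of the path at B3LYP-D3(BJ)/def2-SVP in the gas phase. The same path shows a reaction energy of -25.7 kcal/mol in electronic energy between the minima at the two ends of the path at ωB97M-V/def2-TZVP//B3LYP-D3(BJ)/def2-SVP in the gas phase.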